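Bonds to make and break, labels as in `CC[CH:5]=[C:1]=O.CC(C)[CH:9]=[C:4]=O>>CC[C@H:5]1[C:1](=O)[C@H:9](C(C)C)[C:4]1=O`. As drawn, from left to right, this step is a [2+2] cycloaddition of two ketenes to a cyclobutane-1,3-dione.

One reactant is a ketene whose C5 carries an ethyl group and a hydrogen, with C5 double-bonded to C1 and C1 double-bonded to oxygen. The other is a ketene whose C9 carries an isopropyl group and a hydrogen, with C9 double-bonded to C4 and C4 double-bonded to oxygen. C5-C4 forms, linking the ethyl-bearing carbon of one ketene to the oxygen-bearing carbon of the other. C1-C9 forms in the opposite sense, linking oxygen-bearing C1 to isopropyl-bearing C9. Nothing is broken outright. C5-C1 drops to a single bond, and C9-C4 drops to a single bond. The product ring has four members, C5, C1, C9 and C4 in that sequence, so each carbonyl carbon lies between C5 and C9. C5 and C9 are stereocentres in the product as drawn.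

All barriers rest on electronic energies from B3LYP-D3(BJ)/def2-SVP; the structures are the gas-phase ones throughout, and a solvent model is laid on them in single-point calculations; a barrier is counted from the separated molecules. In the gas phase this step's barrier is 14.0 kcal/mol; in a conductor-like polarizable continuum model of acetonitrile it is 8.1 kcal/mol: the change of medium shifts the barrier by -5.9 kcal/mol. With 45 steps of this class counted, the shifts centre on a median of -4.7 kcal/mol, with eight of ten inside -6.5 kcal/mol to -3.3 kcal/mol; this step, itself not counted, lies within that span. When a further step of the class is taken up, the barrier in the conductor-like model of acetonitrile is estimated as the one in the gas phase less 4.7 kcal/mol, the margin being 1.8 kcal/mol, the span's greatest distance from the median; what the margin covers is the shift's spread among the counted steps, not a model's error. This step's barrier by the rule is 14.0 kcal/mol less 4.7 kcal/mol, which is 9.3 kcal/mol, beside 8.1 kcal/mol computed in the conductor-like model of acetonitrile, so that 1.2 kcal/mol lies between the two, inside the margin; the barrier in the gas phase, left as it is, lies 5.9 kcal/mol from the value computed in the conductor-like model of acetonitrile.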